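The question: how high is the barrier of the step `CNC(=O)[c:11]1[n:8][n:9][cH:1][n:2][n:4]1.CO[C:5]#[CH:10]>>CNC(=O)[C@:11]12[N:8]=[N:9][C@H:1]([N:2]=[N:4]1)[CH:10]=[C:5]2OC`, and by how much does that number differ from one level of theory to another on the geometries of a single optimisation?

The six-membered ring of the first molecule carries the methylamide group on C11, and C1, across the ring, carries a hydrogen. The four ring nitrogens stand in two bonded pairs, N8 next to N9 and N4 next to N2, and each pair lies between C11 and C1. The second molecule is an alkyne with a methoxy group on C5 and a hydrogen on C10. As drawn, from left to right, this step is a Diels-Alder reaction of an azine with an alkyne. Two new bonds form, C11-C5 and C1-C10, so the carbon with the methoxy group meets the carbon with the methylamide group, and the carbon with the hydrogen meets the ring carbon with the hydrogen. In the drawn product, N8-N9 and N4-N2 rise to double bonds, while C11-N8, C11-N4, N9-C1 and N2-C1 drop to single bonds. C5-C10, triple in the alkyne, is drawn double. C11 and C1 are now bridgeheads, joined by three bridges of two atoms each, and both nitrogen pairs are still in the molecule.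

How high is the saddle point between these two sides, what reaction energy separates them, and how far do both numbers differ between levels? The saddle point and the minima on both sides were optimised at B3LYP-D3(BJ)/def2-SVP, and every other level here is a single point on those geometries. Unless something else is named, barriers are counted from the separated molecules and given in electronic energy, in the gas phase, at B3LYP-D3(BJ)/def2-SVP. For the geometry's own level, the calculation arrives at a barrier that comes to 4.6 kcal/mol in electronic energy above the separated molecules at B3LYP-D3(BJ)/def2-SVP in the gas phase. The step as a whole has a reaction energy that comes to -48.6 kcal/mol in electronic energy between the separate, relaxed molecules of the two sides at B3LYP-D3(BJ)/def2-SVP in the gas phase.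

The next level keeps the basis set and changes the functional: PBE0-D3(BJ)/def2-SVP. What does the saddle point cost there? Its single points yield a barrier that comes to 2.3 kcal/mol in electronic energy above the separated molecules at PBE0-D3(BJ)/def2-SVP//B3LYP-D3(BJ)/def2-SVP in the gas phase. For the two sides they yield a reaction energy that comes to -57.4 kcal/mol in electronic energy between the separate, relaxed molecules of the two sides at PBE0-D3(BJ)/def2-SVP//B3LYP-D3(BJ)/def2-SVP in the gas phase. Set against B3LYP-D3(BJ)/def2-SVP, PBE0-D3(BJ)/def2-SVP//B3LYP-D3(BJ)/def2-SVP lowers the barrier, counted from the separated molecules, by 2.3 kcal/mol; both barriers are in electronic energy in the gas phase.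

Now the functional stays and the basis set changes, with PBE0-D3(BJ)/def2-TZVP. The saddle point here has a barrier that comes to 5.6 kcal/mol in electronic energy above the separated molecules at PBE0-D3(BJ)/def2-TZVP//B3LYP-D3(BJ)/def2-SVP in the gas phase. The step has a reaction energy that comes to -53.8 kcal/mol in electronic energy between the separate, relaxed molecules of the two sides at PBE0-D3(BJ)/def2-TZVP//B3LYP-D3(BJ)/def2-SVP in the gas phase. Set against B3LYP-D3(BJ)/def2-SVP, PBE0-D3(BJ)/def2-TZVP//B3LYP-D3(BJ)/def2-SVP moves the barrier, counted from the separated molecules, by 1.0 kcal/mol: the two values count as about the same; both barriers are in electronic energy in the gas phase.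

The remaining level differs in functional and basis set alike: ωB97X-D/6-311+G(d,p). What are its two numbers? For the saddle point there is a barrier that comes to 10.5 kcal/mol in electronic energy above the separated molecules at ωB97X-D/6-311+G(d,p)//B3LYP-D3(BJ)/def2-SVP in the gas phase. For the step there is a reaction energy that comes to -48.4 kcal/mol in electronic energy between the separate, relaxed molecules of the two sides at ωB97X-D/6-311+G(d,p)//B3LYP-D3(BJ)/def2-SVP in the gas phase. Set against B3LYP-D3(BJ)/def2-SVP, ωB97X-D/6-311+G(d,p)//B3LYP-D3(BJ)/def2-SVP raises the barrier, counted from the separated molecules, by 5.9 kcal/mol; both barriers are in electronic energy in the gas phase.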